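We start with the groups around the reacting atoms in this drawing: `CN(C)C(=O)[c:7]1[cH:5][cH:4][c:2]([O:9][CH2:13][CH:10]=[CH2:6])[cH:11][cH:8]1>>CN(C)C(=O)[C:7]1=[CH:5][C@H:4]([CH2:6][CH:10]=[CH2:13])[C:2](=[O:9])[CH:11]=[CH:8]1`. C2 carries the ether oxygen O9, and O9 carries the allyl chain C13, C10, C6, with a methylene end at C6. C4 sits next to C2 and bears one hydrogen. The dimethylamide group stands on C7, across the ring from C2. The step drawn here, read from left to right, is a Claisen-type [3,3]-sigmatropic rearrangement of an allyl vinyl or allyl aryl ether, sulfide or amine. The new bond C4-C6 forms and O9-C13 breaks, while C2-O9 and C13-C10 each rise to a double bond and C10-C6 drops to a single bond. Six atoms, C4, C2, O9, C13, C10 and C6, make up the ring of the transition state, a chair.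

How high should this climb be? The forecaster reasoned that giving up the intact benzene ring would set the barrier. It expected the new carbon-carbon bond to repay that loss only in part. In the forecaster's view the dimethylamide group would lower the barrier slightly. The forecaster judged that this effect would stay small because the transition state would carry little polarisation.

For the end of the step, the forecaster argued that the benzene ring and an ether carbon-oxygen bond would be traded for a dienone with a strong carbon-oxygen double bond and a new carbon-carbon single bond. It expected the dienone to lie above the reactant. The forecaster thought that conjugation of the amide with the dienone would help a little.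

Now we fix our terms. Here the level is ωB97M-V/def2-TZVP//B3LYP-D3(BJ)/def2-SVP in the gas phase, energies are told in electronic energy and a barrier is measured from the reactant at its lowest located minimum, save where something else is named. The calculation arrives at a 40.5 kcal/mol barrier in electronic energy above the reactant at its lowest located minimum at ωB97M-V/def2-TZVP//B3LYP-D3(BJ)/def2-SVP in the gas phase. The blind forecast of 31.0 kcal/mol for the barrier in electronic energy above the reactant at its lowest located minimum at ωB97M-V/def2-TZVP//B3LYP-D3(BJ)/def2-SVP in the gas phase was 9.5 kcal/mol too low.

Let us walk up the ladder of energies from there. One rung along we reach a 39.0 kcal/mol barrier in electronic energy with zero-point energy above the reactant at its lowest located minimum at ωB97M-V/def2-TZVP//B3LYP-D3(BJ)/def2-SVP in the gas phase. The enthalpy of activation is the enthalpy of the saddle point minus that of the reactant, which puts zero-point and thermal energy on top of the electronic energy at both ends. That rung stands at a 38.6 kcal/mol barrier in enthalpy above the reactant at its lowest located minimum at ωB97M-V/def2-TZVP//B3LYP-D3(BJ)/def2-SVP in the gas phase. The following rung carries a 40.0 kcal/mol barrier in free energy (harmonic, 1 atm) above the reactant at its lowest located minimum at ωB97M-V/def2-TZVP//B3LYP-D3(BJ)/def2-SVP in the gas phase. The low modes get their own treatment in a 39.6 kcal/mol barrier in free energy (low modes after Grimme, 1 atm) above the reactant at its lowest located minimum at ωB97M-V/def2-TZVP//B3LYP-D3(BJ)/def2-SVP in the gas phase. The standard state comes last. For the harmonic treatment we write down a 40.0 kcal/mol barrier in free energy (harmonic, 1 M) above the reactant at its lowest located minimum at ωB97M-V/def2-TZVP//B3LYP-D3(BJ)/def2-SVP in the gas phase. For the other treatment of the low modes we arrive at a 39.6 kcal/mol barrier in free energy (low modes after Grimme, 1 M) above the reactant at its lowest located minimum at ωB97M-V/def2-TZVP//B3LYP-D3(BJ)/def2-SVP in the gas phase.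

Where does the step lead? The step shows a reaction energy that comes to 9.2 kcal/mol in electronic energy between the reactant and the product, each at its lowest located minimum at ωB97M-V/def2-TZVP//B3LYP-D3(BJ)/def2-SVP in the gas phase. The blind forecast of 4.0 kcal/mol for the reaction energy in electronic energy between the reactant and the product, each at its lowest located minimum at ωB97M-V/def2-TZVP//B3LYP-D3(BJ)/def2-SVP in the gas phase was 5.2 kcal/mol too low. The path shows a reaction energy that comes to 10.7 kcal/mol in electronic energy between the minima at the two ends of the path at ωB97M-V/def2-TZVP//B3LYP-D3(BJ)/def2-SVP in the gas phase. The same path also shows a reaction energy that comes to 12.3 kcal/mol in electronic energy between the minima at the two ends of the path at B3LYP-D3(BJ)/def2-SVP in the gas phase.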